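`N[C:6]([C:1](=O)O)=[C:2](N)[NH2:8]`

Four atoms carry everything here: C1, C6, C2 and N8 close into a ring of four at the saddle point. I start from `N[C:6]([C:1](=O)O)=[C:2](N)[NH2:8]`. C1 is the carbon of the acid group, and it hangs on C6. C6 is doubly bonded to C2. C2 holds two amino groups, and N8 is the nitrogen of one of them.

Now I read off what must happen. The products are `O=[C:1](O)[NH2:8]` and `N[C:6]#[C:2]N`. N8 ends up on C1, so C1-N8 forms. The acid carbon leaves its old partner, so C1-C6 breaks. N8 leaves C2, so C2-N8 breaks. What remains is a chain of two carbons, each keeping one amino group, drawn with a triple bond. One molecule goes in, two come out. All of it happens in the same step.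

I need an energy now, and I fix the convention: barriers are counted from the minimum at the reactant end of the path; unless something else is named they are given in electronic energy, in the gas phase, at B3LYP-D3(BJ)/def2-SVP. That is also the level at which the saddle point and the minima on both sides were optimised. Every other level is a single point on those structures.

My questions are these. How high is the climb to the four-membered ring? How much does that number move when I change the level? Which way does each change go?

I take the levels one after another, and the calculation tells me that keeping the structures of the saddle point and of the minima on both sides as B3LYP-D3(BJ)/def2-SVP gave them, the barrier in electronic energy above the minimum at the reactant end of the path in the gas phase is 83.4 kcal/mol at B3LYP-D3(BJ)/def2-SVP, 83.1 kcal/mol at B3LYP/def2-SVP, 84.5 kcal/mol at M06-2X/def2-TZVP and 81.8 kcal/mol at ωB97M-V/def2-TZVP.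

Next the reaction energies, starting at the home level. The calculation gives a 43.4 kcal/mol reaction energy in electronic energy between the minima at the two ends of the path at B3LYP-D3(BJ)/def2-SVP in the gas phase. With the second level it gives a 42.3 kcal/mol reaction energy in electronic energy between the minima at the two ends of the path at B3LYP/def2-SVP//B3LYP-D3(BJ)/def2-SVP in the gas phase. With the third it gives a 38.5 kcal/mol reaction energy in electronic energy between the minima at the two ends of the path at M06-2X/def2-TZVP//B3LYP-D3(BJ)/def2-SVP in the gas phase. With the fourth it gives a 41.4 kcal/mol reaction energy in electronic energy between the minima at the two ends of the path at ωB97M-V/def2-TZVP//B3LYP-D3(BJ)/def2-SVP in the gas phase.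

Now the shifts of the barrier, in the same order of levels. Going from B3LYP-D3(BJ)/def2-SVP to B3LYP/def2-SVP//B3LYP-D3(BJ)/def2-SVP, in electronic energy in the gas phase, moves the barrier, counted from the minimum at the reactant end of the path, by 0.2 kcal/mol, which counts as about the same. Going from B3LYP-D3(BJ)/def2-SVP to M06-2X/def2-TZVP//B3LYP-D3(BJ)/def2-SVP, in electronic energy in the gas phase, raises the barrier, counted from the minimum at the reactant end of the path, by 1.1 kcal/mol. Going from B3LYP-D3(BJ)/def2-SVP to ωB97M-V/def2-TZVP//B3LYP-D3(BJ)/def2-SVP, in electronic energy in the gas phase, lowers the barrier, counted from the minimum at the reactant end of the path, by 1.6 kcal/mol.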